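In `CC(=O)[N-:5]/[N+:8](C)=[N:2]/C.c1ccc([C:7]#[CH:1])nc1>>CC(=O)[N:5]1[N:8](C)[N:2](C)[C:7](c2ccccn2)=[CH:1]1`, an acetyl group sits on N5 and methyl groups sit on N8 and N2, while a pyridine ring sits on C7 and a single hydrogen on C1. As drawn, from left to right, this step is a 1,3-dipolar cycloaddition of an azimine to an alkyne. The azimine `C/[N:2]=[N+:8](\C)[N-:5]C(C)=O` is an open chain of three nitrogen atoms, N5, N8 and N2. Its formal charges are drawn as minus on N5, the end that bears the acetyl group, and plus on N8, the central atom. N8 is joined to N2 by a double bond, and N2, the other end of the chain, carries its methyl group. The carbonyl carbon of the acetyl group is directly attached to the negative nitrogen. The alkyne `[CH:1]#[C:7]c1ccccn1` has its triple bond at the end of a side chain: C1 bears hydrogen, and C7 is bonded to the ring carbon next to the pyridine nitrogen, which places that nitrogen two bonds from C7. The ends of the chain pair with the ends of the triple bond in one definite way: N2 with C7, and N5 with C1. Two bonds form, N2-C7 and N5-C1. N2-N8 drops to a single bond, and the triple bond C7-C1 drops to a double bond. At the saddle point the reacting atoms form a ring of five atoms. The product `CC(=O)[N:5]1[CH:1]=[C:7](c2ccccn2)[N:2](C)[N:8]1C` is a neutral ring of five atoms, with three nitrogen atoms in a row and two carbon atoms. N5 keeps its acetyl group and now bears C1, N2 keeps its methyl group and now bears C7, and the formal charges are gone. Barriers from the separated molecules, in electronic energy, in the gas phase, on geometries optimised at B3LYP-D3(BJ)/def2-SVP. From B3LYP/def2-SVP to B3LYP-D3(BJ)/def2-SVP this step's barrier goes from 11.8 kcal/mol to 2.1 kcal/mol: by -9.7 kcal/mol. Among the 255 steps of its class computed alike the median move is -8.8 kcal/mol; between -10.2 kcal/mol and -7.4 kcal/mol lie eight of ten: this step lies inside that span. In eight of ten or more of these steps the class's median, added to the barrier at B3LYP/def2-SVP, gave the barrier at B3LYP-D3(BJ)/def2-SVP to within 1.4 kcal/mol: on a next step of the class computed alike allow for that much. On this step itself 11.8 kcal/mol with the median added gives 3.0 kcal/mol, 0.9 kcal/mol from the 2.1 kcal/mol at B3LYP-D3(BJ)/def2-SVP: within that allowance.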